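`C=C[N:8]=[N+:9]=[N-:7].CC/[CH:5]=[CH:1]/C`

Which carbon of the alkene `CC/[CH:5]=[CH:1]/C` takes N8 of the azide `C=C[N:8]=[N+:9]=[N-:7]`: C1, which carries the methyl group, or C5, which carries the ethyl group?

The answer starts from the drawn structures. The azide is a chain of three nitrogens: N8 carries the vinyl group, N9 stands in the middle and N7 is the free end. The alkene has its double bond between C1 and C5. The two ends of the chain add across that double bond, so a ring of five atoms closes from N8, N9, N7 and the two carbons. In either product, C1-C5 drops to a single bond and N8-N9 drops to a single bond.

Path 1 is drawn as `C=C[N:8]=[N+:9]=[N-:7].CC/[CH:5]=[CH:1]/C>>C=C[N:8]1[N:9]=[N:7][C@@H:5](CC)[C@@H:1]1C`. Here N8-C1 forms and N7-C5 forms, which places the methyl-bearing carbon beside N8 and the ethyl-bearing carbon beside N7. Path 2 is drawn as `C=C[N:8]=[N+:9]=[N-:7].CC/[CH:5]=[CH:1]/C>>C=C[N:8]1[N:9]=[N:7][C@@H:1](C)[C@@H:5]1CC`. Here N8-C5 forms and N7-C1 forms, which swaps the two alkyl groups on the ring.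

Three questions are open. How long are the forming bonds at each transition state? What barrier does each path have, and is there a gap between the two? Do the two saddle points differ in any other respect?

In the transition state of path 1 the reacting atoms form a ring of five atoms, and N8-C1 at the transition state of path 1, 2.20 Å, is longer than N7-C5, 2.13 Å. Path 2 has a ring of five atoms at its transition state too, and N7-C1 at the transition state of path 2, 2.14 Å, is shorter than N8-C5, 2.20 Å.

Now the energies. Energies are given in electronic energy at ωB97M-V/def2-TZVP//B3LYP-D3(BJ)/def2-SVP in the gas phase and a barrier is counted from the separated molecules, unless something else is named. In the calculation, the barrier in electronic energy above the separated molecules at ωB97M-V/def2-TZVP//B3LYP-D3(BJ)/def2-SVP in the gas phase on path 1, 20.5 kcal/mol, and that on path 2, 20.5 kcal/mol, are about the same. Set side by side, the barrier in electronic energy above the separated molecules at ωB97M-V/def2-TZVP//B3LYP-D3(BJ)/def2-SVP in the gas phase of path 2 and that of path 1 lie 0.0 kcal/mol apart, which counts as about the same. For the choice between C1 and C5 as the partner of N8, path 2 and path 1 lie too close to name a winner.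

The two ring products are the next thing to compare. The reaction energy in electronic energy between the separate, relaxed molecules of the two sides at ωB97M-V/def2-TZVP//B3LYP-D3(BJ)/def2-SVP in the gas phase on path 1, -34.9 kcal/mol, and that on path 2, -35.0 kcal/mol, are about the same.

The saddle points themselves remain. Bond orders are Wiberg bond orders in the IAO basis, at B3LYP-D3(BJ)/def2-SVP. How far have the bonds come there? As for the place along the reaction path, the transition state is early in both paths. Comparing the forming bonds, the two paths are about the same in the mean share of their change in bond order that the two forming bonds have made and the synchronicity, all at the transition state. What differs between the two saddle points is the alkyl group at each forming bond: methyl at N8-C1 and ethyl at N7-C5 in path 1, ethyl at N8-C5 and methyl at N7-C1 in path 2.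

What of the barriers from the geometry optimisation itself? The barrier in electronic energy above the separated molecules at B3LYP-D3(BJ)/def2-SVP in the gas phase on path 1, 13.7 kcal/mol, and that on path 2, 13.7 kcal/mol, are about the same.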